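Take `N#C[C:11]1=[C:2](C#N)[C@:3]2(c3ccccc3)[CH:7]=[CH:4][C@H:9]1[CH2:10][CH2:5]2` as drawn. C3 is a bridgehead carbon that carries a phenyl group, and C9, the other bridgehead, carries a hydrogen. C3 is bonded to C2 and C9 to C11, and C2 and C11 each carry a cyano group and are joined by a double bond. The two bridgeheads are also linked through C7 and C4, which share a second double bond, and through the two methylene groups C5 and C10.

What happens to this skeleton? The step as drawn is `N#C[C:11]1=[C:2](C#N)[C@:3]2(c3ccccc3)[CH:7]=[CH:4][C@H:9]1[CH2:10][CH2:5]2>>N#C[c:11]1[c:2](C#N)[c:3](-c2ccccc2)[cH:7][cH:4][cH:9]1.[CH2:10]=[CH2:5]`. C3-C5 and C9-C10 break, and C10-C5 rises to a double bond. The two methylene carbons leave as ethene. The ring through C3, C2, C11, C9, C4 and C7 remains as a benzene ring with both cyano groups and the phenyl group on it.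

As drawn, from left to right, this step is a retro-Diels-Alder loss of an alkene from a bicyclooctadiene to an arene.

Where does the energy of this step come from, in terms of method? The saddle point and the minima on both sides were optimised at B3LYP-D3(BJ)/def2-SVP in the gas phase. Each other level here, B3LYP/def2-SVP, M06-2X/6-311+G(d,p) and ωB97X-D/def2-TZVP, is a single point on those geometries. Barriers are counted from the reactant at its lowest located minimum; unless something else is named they are given in electronic energy, in the gas phase, at B3LYP-D3(BJ)/def2-SVP.

What does each change of level do to the barrier of this one saddle point? Start with the dispersion term. At B3LYP-D3(BJ)/def2-SVP, in electronic energy, the D3(BJ) dispersion term moves the barrier, counted from the reactant at its lowest located minimum, by 0.9 kcal/mol, which counts as about the same. The next single point is M06-2X/6-311+G(d,p). Set against B3LYP-D3(BJ)/def2-SVP, M06-2X/6-311+G(d,p)//B3LYP-D3(BJ)/def2-SVP raises the barrier, counted from the reactant at its lowest located minimum, by 4.2 kcal/mol, both in electronic energy in the gas phase. The remaining one is ωB97X-D/def2-TZVP. Set against B3LYP-D3(BJ)/def2-SVP, ωB97X-D/def2-TZVP//B3LYP-D3(BJ)/def2-SVP raises the barrier, counted from the reactant at its lowest located minimum, by 6.9 kcal/mol, both in electronic energy in the gas phase.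

How high, then, is the barrier at each level, taken in the same order? The geometry's own level has a barrier of 28.2 kcal/mol in electronic energy above the reactant at its lowest located minimum at B3LYP-D3(BJ)/def2-SVP in the gas phase. The single point with the dispersion term removed has a barrier of 29.1 kcal/mol in electronic energy above the reactant at its lowest located minimum at B3LYP/def2-SVP//B3LYP-D3(BJ)/def2-SVP in the gas phase. The next single point comes out with a barrier of 32.3 kcal/mol in electronic energy above the reactant at its lowest located minimum at M06-2X/6-311+G(d,p)//B3LYP-D3(BJ)/def2-SVP in the gas phase. The remaining one comes out with a barrier of 35.0 kcal/mol in electronic energy above the reactant at its lowest located minimum at ωB97X-D/def2-TZVP//B3LYP-D3(BJ)/def2-SVP in the gas phase.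

And how do the two sides of the step stand to each other at these levels? The geometry's own level has a reaction energy in electronic energy between the separate, relaxed molecules of the two sides at B3LYP-D3(BJ)/def2-SVP in the gas phase that comes to -0.8 kcal/mol. With the dispersion term removed there is a reaction energy in electronic energy between the separate, relaxed molecules of the two sides at B3LYP/def2-SVP//B3LYP-D3(BJ)/def2-SVP in the gas phase that comes to -9.7 kcal/mol. The next single point has a reaction energy in electronic energy between the separate, relaxed molecules of the two sides at M06-2X/6-311+G(d,p)//B3LYP-D3(BJ)/def2-SVP in the gas phase that comes to 2.2 kcal/mol. The remaining one has a reaction energy in electronic energy between the separate, relaxed molecules of the two sides at ωB97X-D/def2-TZVP//B3LYP-D3(BJ)/def2-SVP in the gas phase that comes to 0.8 kcal/mol.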